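In `COC(=O)[C:2]#[N+:9][S-:4]` the ester group sits on C2. From C2 a triple bond runs to N9, which carries a formal positive charge and is joined to S4, which carries a formal negative charge. `CO[C:6]1=[CH:3]CCC1=O` is a five-membered ring with a ketone and a methoxy group on it. Its double bond joins C6 and C3: C6 bears the methoxy group and stands next to the ring ketone, while C3 bears one hydrogen and stands next to a ring methylene group.

The step as drawn is `COC(=O)[C:2]#[N+:9][S-:4].CO[C:6]1=[CH:3]CCC1=O>>COC(=O)[C:2]1=[N:9][S:4][C@:6]2(OC)C(=O)CC[C@H:3]12`. Two bonds form, C2-C3 and S4-C6. C3-C6 drops to a single bond, and C2-N9, drawn triple on the left, is drawn double on the right. On the right, C6 is bonded to S4, the methoxy oxygen, the ketone carbon and C3, and C3 is bonded to C2, C6, its hydrogen and a ring methylene carbon. Both are drawn as stereocentres, and N9 and S4 carry no formal charge there. The structure on the right holds two five-membered rings that share a bond.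

The step drawn here, read from left to right, is a 1,3-dipolar cycloaddition of a nitrile sulfide to an alkene.

Three questions are open. Where on the path does the transition state lie? How high is it? And do C2-C3 and S4-C6 change together or one after the other?

The path can be followed through the two gaps that have to close, the one from C2 to C3 and the one from S4 to C6. For the numbers along the way, energies are given in electronic energy at B3LYP-D3(BJ)/def2-SVP in the gas phase, unless something else is named, and a barrier is counted from the complex of the two partners. In the same way, bond orders are Wiberg bond orders in the IAO basis and charges are IAO charges. The two gaps can now be read at a place near the start of the stretch. 2% into the stretch of the path in which the bonds change, the electronic energy at B3LYP-D3(BJ)/def2-SVP in the gas phase stands at 3.1 kcal/mol above the complex of the two partners; C2-C3 is 2.53 Å long (bond order 0.09), S4-C6 is 3.27 Å long (0.04).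

Where, then, is the top of the climb? The transition state lies at 18% of the stretch of the path in which the bonds change, and judged by how far the bond changes have come, the transition state is early. The climb to that point comes out as a barrier in electronic energy above the complex of the two partners at B3LYP-D3(BJ)/def2-SVP in the gas phase that comes to 4.7 kcal/mol. Right beside it stands a barrier in electronic energy above the complex of the two partners at ωB97M-V/def2-TZVP//B3LYP-D3(BJ)/def2-SVP in the gas phase that comes to 8.9 kcal/mol.

The two new bonds come next. Does one of them run ahead of the other? Along the path S4-C6 lags behind C2-C3. At the top of the climb, C2-C3 is further along than S4-C6 at the transition state. C2-C3 reaches half of its change at 30% of the stretch of the path in which the bonds change, and S4-C6 reaches half of its change at 64% of that stretch. Does the path pause anywhere on the way from the one event to the other? The path runs in one stage.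

One more place on the path deserves a look, with C2 and C3, S4 and C6 again the atoms to read. 74% into the stretch of the path in which the bonds change, the electronic energy at B3LYP-D3(BJ)/def2-SVP in the gas phase stands at 21.0 kcal/mol below the complex of the two partners; C2-C3 is 1.55 Å long (bond order 0.93), S4-C6 is 2.50 Å long (0.51). At 74% of that stretch the path is not yet at its end: the energy there lies 13.1 kcal/mol above the minimum at the product end of the path. The step as drawn has a -34.1 kcal/mol reaction energy in electronic energy between the minima at the two ends of the path at B3LYP-D3(BJ)/def2-SVP in the gas phase. On the same geometries the more reliable ωB97M-V/def2-TZVP gives this step a reaction energy of -45.7 kcal/mol.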